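I start with the reactant, `C/[CH:9]=[CH:8]\C/[CH:3]=[CH:1]\[NH2:5]`. N5 carries H5 and sits on C1, which is doubly bonded to C3. One methylene group links C3 to C8. C8 is doubly bonded to C9, and C9 bears a methyl group.

The target is `[H]/[N:5]=[CH:1]/[CH:3]1C[CH:8]1[CH2:9]C`. What has to happen? C3-C8 forms. With the methylene bridge between them, that gives a ring of three carbons. N5-H5 breaks. C9-H5 forms. N5-C1 rises to a double bond. C1-C3 drops to a single bond. C8-C9 drops to a single bond. The six reacting atoms make up one ring at the transition state.

Now the expectation from the structures alone. The forecaster read this as an intramolecular ene reaction, with the transferable hydrogen on nitrogen and the remote alkene as the acceptor. Such reactions should already be costly for plain partners, the forecaster reasoned, and closing a three-membered ring across a single bridging carbon should add to the cost. The nitrogen lone pair and a polar bond to hydrogen should give some of that back. The barrier was therefore expected to be high. For the geometry, the forecaster expected the new carbon-carbon bond to be still long, the hydrogen to be around the midpoint of its journey, and the hydrogen's departure from nitrogen to have progressed further than the ring closure.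

So what does the saddle point look like? The calculation gives C9-H5 at 1.31 Å and C3-C8 at 2.05 Å and N5-H5 at 1.38 Å at the transition state. On the ring-closing distance, the forecast of 2.20 Å for C3-C8 came out 0.15 Å too long, which counts as a hit. On the departing hydrogen, the forecast of 1.35 Å for N5-H5 came out 0.03 Å too short, which counts as a hit.

How far has each bond come? For the two bonds to hydrogen, at the transition state N5-H5 and C9-H5 are about equally far along. For the ring closure, C3-C8 has come 45% of the way from its reactant to its product Wiberg bond order at the transition state. On hydrogen against ring closure, the blind forecast that N5-H5 would be further along than C3-C8 at the transition state stays open: the calculation does not settle it.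

What actually moves across the top? In the reactive vibration, N5-H5 makes up 54% of the motion in the imaginary mode, and C9-H5 makes up 46% of the motion in the imaginary mode.

Now the energy. I work at B3LYP/def2-SVP on geometries from B3LYP-D3(BJ)/def2-SVP, in the gas phase. This level gives a barrier of 35.3 kcal/mol in electronic energy above the minimum at the reactant end of the path at B3LYP/def2-SVP//B3LYP-D3(BJ)/def2-SVP in the gas phase. The step ends with a reaction energy of 6.1 kcal/mol in electronic energy between the minima at the two ends of the path at B3LYP/def2-SVP//B3LYP-D3(BJ)/def2-SVP in the gas phase. On the height, the blind forecast of 42.0 kcal/mol for the barrier in electronic energy above the minimum at the reactant end of the path at B3LYP/def2-SVP//B3LYP-D3(BJ)/def2-SVP in the gas phase came out 6.7 kcal/mol too high.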